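Start with the reactant, `C[C@:3](N)([C:7](=O)O)[NH:8][NH2:6]`: one neutral, open-chain molecule with C3 in its middle. C3 carries four different groups and no hydrogen: a methyl group, an amino group, the carboxylic acid carbon C7, and N8. The drawing fixes the configuration at this stereocentre. C7 bears a carbonyl oxygen and a hydroxyl group, and its one link to the rest of the molecule runs through C3. N8 bears one hydrogen and links on to N6, the end of the chain, which carries two hydrogens, so C3 holds a hydrazine arm.

The step as drawn is `C[C@:3](N)([C:7](=O)O)[NH:8][NH2:6]>>[H]/[N:8]=[C:3](/C)N.O=[C:7](O)[NH2:6]`. A class means here the same pattern of bonds that form, break or change their order, between the same elements; its members are steps of two public data sets, computed anew.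

One molecule goes in and two come out. Two bonds break, C3-C7 and N8-N6, and one forms, C7-N6. N6 therefore leaves N8 and ends up on the carboxyl carbon, while C7 is cut away from C3. C3-N8 rises to a double bond. All the hydrogens stay where they were: N8 keeps its one, N6 its two.

One product is `[H]/[N:8]=[C:3](/C)N`, an amidine. New in it is the double bond between C3 and N8, and C3 now has three neighbours and is a stereocentre no longer. The other product is `[NH2:6][C:7](=O)O`, carbamic acid, where C7 now bears N6 in the place that C3 held. At the saddle point the reacting atoms C3, C7, N6 and N8 form a ring of four atoms.

The geometries come from B3LYP-D3(BJ)/def2-SVP; the barriers, electronic energies in the gas phase, count from the minimum at the reactant end of the path. The barrier of this step: 66.9 kcal/mol at B3LYP/def2-SVP; 66.9 kcal/mol at B3LYP-D3(BJ)/def2-SVP; the move, 0.0 kcal/mol. In its class, 48 steps computed alike, the same change comes to -0.7 kcal/mol in the median and to between -1.4 kcal/mol and 0.0 kcal/mol in eight of ten: this step lies at the upper edge of that span. For a next step of this class computed alike: add the class's median to the barrier at B3LYP/def2-SVP and allow for 0.7 kcal/mol: in eight of ten or more of these steps the sum lay that near the barrier at B3LYP-D3(BJ)/def2-SVP. On this step itself 66.9 kcal/mol with the median added gives 66.2 kcal/mol, 0.7 kcal/mol from the 66.9 kcal/mol at B3LYP-D3(BJ)/def2-SVP: within that allowance; with nothing added the two barriers lie 0.0 kcal/mol apart; this step is itself among the 48 steps counted.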